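In `C=[C:3]([OH:2])[C:5](C)=[C:1](C)C>>C=[C:3]=[C:5](C)[C:1](C)(C)[OH:2]`, C3 carries a hydroxyl group and a methylene end, C5 carries a methyl group, and C1 carries two methyl groups. The steps of one class all share one pattern of changing bonds between the same elements; in this step a carbon-oxygen bond forms, a carbon-oxygen bond breaks, a carbon-carbon single bond becomes a double bond and a carbon-carbon double bond becomes a single bond; the members are steps that start from one molecule, taken from two public data sets and computed anew. The sorting looks at the changing bonds and at which of them share an atom, at nothing beyond in the molecule; the members hold up to 10 non-hydrogen atoms. The reactant is a conjugated diene with an enol carbon at C3: one carbon-carbon double bond runs from the methylene carbon to C3, the other joins C5 and C1, and C3-C5 is the single bond linking them. O2 is the hydroxyl oxygen, bonded to C3 alone, and C1 bears no heteroatom. In the step the hydroxyl group passes from C3 to C1, an atom two bonds away along the chain. The C3-O2 bond breaks and the C1-O2 bond forms. C5-C1 drops to a single bond, and C3-C5 rises to a double bond. At the saddle point C1, O2, C3 and C5 make up a ring of four atoms. The product is an allene that is also a tertiary alcohol: C3 now stands between two double bonds, to the methylene carbon and to C5, and C1 bears the hydroxyl group beside its two methyl groups. Electronic energies in the gas phase, barriers from the minimum at the reactant end of the path; both levels on geometries from B3LYP-D3(BJ)/def2-SVP. At M06-2X/def2-TZVP this step's barrier is 74.9 kcal/mol, at ωB97M-V/def2-TZVP 71.8 kcal/mol: a move by -3.1 kcal/mol. The 302 steps of its class computed alike show -3.6 kcal/mol in the median for that change, eight of ten between -4.7 kcal/mol and -2.9 kcal/mol: this step lies inside that span. The barrier at ωB97M-V/def2-TZVP of a next step computed alike is estimated by its barrier at M06-2X/def2-TZVP with the class's median added, give or take 1.1 kcal/mol: of the steps counted, eight of ten or more bear that out. With nothing added this step's barriers at M06-2X/def2-TZVP and at ωB97M-V/def2-TZVP lie 3.1 kcal/mol apart; the sum with the median, 71.3 kcal/mol, is 0.5 kcal/mol off, within the allowance. This step is one of the 302 steps counted.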